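`CCC(=O)[N-:5][N+:3](C)=[CH2:1].C1CC1[C:4]#[CH:9]`

The bonds to make are C1-C9 and N5-C4, and you read them off this reaction: `CCC(=O)[N-:5][N+:3](C)=[CH2:1].C1CC1[C:4]#[CH:9]>>CCC(=O)[N:5]1[N:3](C)[CH2:1][CH:9]=[C:4]1C1CC1`. The step drawn here, read from left to right, is a 1,3-dipolar cycloaddition of an azomethine imine to an alkyne.

What are you looking at on the left? The first molecule holds a chain of three atoms: C1, N3 and N5. C1 is a methylene end, double-bonded to N3. N3 carries a methyl group and the formal positive charge. N5 carries the formal negative charge and a propanoyl group, attached through its carbonyl carbon. The second molecule is a terminal alkyne: C9 bears the hydrogen, and C4 bears a cyclopropyl ring. Which end meets which? C1 meets C9, and N5 meets C4. What happens to the multiple bonds? C1-N3 drops to a single bond, and C9-C4 drops to a double bond. You end with a five-membered ring of N5, N3, C1, C9 and C4, in which both nitrogens are formally neutral.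

As its zero a barrier has the separated molecules; all barriers rest on electronic energies from B3LYP-D3(BJ)/def2-SVP; the structures are the gas-phase ones throughout, and a solvent model is laid on them in single-point calculations. From the gas phase to a conductor-like polarizable continuum model of toluene this step's barrier goes from 8.2 kcal/mol to 9.3 kcal/mol, and the shift is +1.1 kcal/mol. Among the steps counted for the class, 187 in all, the shift of the barrier has +1.7 kcal/mol as its median and +1.0 kcal/mol to +3.0 kcal/mol as the span of eight in ten; this step belongs to those counted and lies within that span. With a further step of the class in view, the barrier in the conductor-like model of toluene is estimated as the one in the gas phase plus 1.7 kcal/mol; the margin that goes with the estimate is 1.3 kcal/mol (so far does the span reach from its median); what the margin covers is the shift's spread among the counted steps, not a model's error; with 1.3 kcal/mol of margin on 1.7 kcal/mol, eight cases of ten share the sign of the shift, while its size runs from +1.0 kcal/mol to +3.0 kcal/mol. On the present step 8.2 kcal/mol plus 1.7 kcal/mol comes out at 9.9 kcal/mol, beside 9.3 kcal/mol computed in the conductor-like model of toluene, a distance of 0.6 kcal/mol, inside the margin; with nothing added the gap would be 1.1 kcal/mol.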